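At the reactant end of the path, before any bond has started to change, the two molecules are those on the left of the arrow in `c1ccc([N+:5](=[CH2:6])[O-:1])cc1.CC/[CH:3]=[CH:7]/C=O>>CC[C@@H:3]1[CH2:6][N:5](c2ccccc2)[O:1][C@H:7]1C=O`. As drawn, from left to right, this step is a 1,3-dipolar cycloaddition of a nitrone to an alkene. The nitrone is `c1ccc([N+:5](=[CH2:6])[O-:1])cc1`. Its three-atom unit runs from the methylene carbon C6 through N5 to O1. C6 is joined to N5 by a double bond, and O1 is joined to N5 by a single bond; N5 carries the formal positive charge and O1 the formal negative charge. C6 bears two hydrogens and no other group, while N5 bears a phenyl group. The alkene is `CC/[CH:3]=[CH:7]/C=O`, with a trans double bond between C3 and C7. Each of these two carbons bears one hydrogen. C3 also bears an ethyl group and C7 a formyl group, so the carbon-carbon double bond stands directly next to the carbon-oxygen double bond of the aldehyde. Two bonds form in the step. C6-C3 forms between the methylene carbon of the nitrone and the ethyl-bearing carbon of the alkene. O1-C7 forms between the nitrone oxygen and the formyl-bearing carbon. Each end of the three-atom unit thus gains a bond to one alkene carbon. C6-N5 drops to a single bond, and C3-C7 drops to a single bond. N5-O1 is drawn as a single bond on both sides of the arrow. The product is `CC[C@@H:3]1[CH2:6][N:5](c2ccccc2)[O:1][C@H:7]1C=O`, in which the formal charges on N5 and O1 are gone. A ring closes through O1, N5, C6, C3 and C7. Around that ring, N5 keeps the phenyl group, C3 the ethyl group and C7 the formyl group, and C6 stands as a methylene group between N5 and C3. The ethyl and formyl groups therefore sit on adjacent ring atoms, and both C3 and C7 are drawn as stereocentres. The phenyl ring and the carbon-oxygen double bond of the aldehyde are drawn unchanged on both sides. At the saddle point the reacting atoms form a ring of five atoms, and the transition state is endo, with the carbonyl group of the aldehyde s-cis to the reacting C3-C7 double bond. Energies are electronic, at B3LYP-D3(BJ)/def2-SVP in the gas phase, counted from the complex of the two partners; how far a bond has come means the share made of its change in Wiberg bond order between the path's two ends. 8.5 kcal/mol is the barrier, -23.2 kcal/mol the reaction energy. The saddle point in numbers: C6-C3 2.05 Å (bond order 0.46) and O1-C7 2.38 Å (bond order 0.21). The 415 steps of its class, computed alike, have a median of 39% for how far the two forming bonds have come at the saddle point, and eight of ten lie between 30% and 42%; here it is 34% on the mean: this step lies inside that span. Of these steps the half with a reaction energy of -20.9 kcal/mol or under has its saddle points at a median of 37%, the other half at 41%: in this class the bonds have come less far at the saddle points of the more downhill steps; this step is of the more downhill half. Three classes computed alike, in the order of their median reaction energies, each with that median and with the median of how far the bonds have come at its saddle points: 45 steps of the kind an addition of a singlet carbene to an alkyne (a cyclopropene forms): -66.8 kcal/mol, 26%; this step's own class, 415 steps: -20.9 kcal/mol, 39%; 73 steps of the kind a 1,5-shift of an acyl group between the two oxygens of an enol ester of a 1,3-dicarbonyl compound: +0.3 kcal/mol, 50%.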